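`C/[N:6]=[N+:9](\C)[N-:3]C(=O)C(F)(F)F.Br[C:8]#[CH:5]>>C[N:6]1[N:9](C)[N:3](C(=O)C(F)(F)F)[CH:5]=[C:8]1Br`

`C/[N:6]=[N+:9](\C)[N-:3]c1ccc(Br)cc1.Br[C:8]#[CH:5]>>C[N:6]1[N:9](C)[N:3](c2ccc(Br)cc2)[CH:5]=[C:8]1Br`

As drawn, from left to right, either reaction is a 1,3-dipolar cycloaddition of an azimine to an alkyne.

Both reactions share one alkyne and one nitrogen skeleton. The alkyne is bromoacetylene, whose triple bond C8-C5 joins C8, which carries the bromine, to C5, which carries the hydrogen. The azimine of the trifluoroacetyl member and that of the 4-bromophenyl member are each a chain of three nitrogens, N6, N9 and N3. N6 carries a methyl group and is drawn doubly bonded to N9; N9 carries the second methyl group and the formal positive charge; N3, singly bonded to N9, carries the formal negative charge.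

The same two bonds form in each member: N6-C8 and N3-C5, each joining an end of the nitrogen chain to an end of the alkyne. N6-N9 drops to a single bond, and C8-C5 becomes a double bond. No bond is drawn as broken, and neither formal charge remains in the products.

The one group that is changed stands on N3, directly on an atom of a new bond. In the trifluoroacetyl member, N3 is bonded to a carbonyl carbon that carries a trifluoromethyl group. In the 4-bromophenyl member, N3 is bonded to a benzene ring, and the bromine stands on the ring carbon opposite that attachment.

Each product is a ring of five atoms, three nitrogens and two carbons. That ring carries methyl groups on N6 and N9, the changed group on N3, hydrogen on C5 and bromine on C8.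

Both members' barriers are counted from the separated molecules; one set of geometries, from B3LYP-D3(BJ)/def2-SVP, serves both levels; the barriers are told in electronic energy, in the gas phase; which barrier is the lower is said only for gaps over 1.0 kcal/mol. At B3LYP-D3(BJ)/def2-SVP, the trifluoroacetyl member has a barrier of 5.9 kcal/mol and the 4-bromophenyl member one of 11.3 kcal/mol; between the two lies a gap of 5.4 kcal/mol, the trifluoroacetyl member being the lower. At B3LYP-D3(BJ)/def2-TZVP the calculation gives 11.2 kcal/mol for the trifluoroacetyl member and 14.9 kcal/mol for the 4-bromophenyl member: the two lie 3.7 kcal/mol apart, and the trifluoroacetyl member has the lower barrier. Set against B3LYP-D3(BJ)/def2-SVP, B3LYP-D3(BJ)/def2-TZVP moves the trifluoroacetyl member's barrier by +5.3 kcal/mol and the 4-bromophenyl member's by +3.6 kcal/mol; with its sign, as the 4-bromophenyl member's barrier less the trifluoroacetyl member's, the gap reads +5.4 kcal/mol and then +3.7 kcal/mol: a move of 1.7 kcal/mol. Taking the counted pairs of the class together, 532 pairs of 359 reactions, the same change of level moves a barrier by 5.1 kcal/mol in the median and a pair's gap by 0.6 kcal/mol, sizes without sign; eight of ten gaps move by 1.4 kcal/mol or less; the order that is called at B3LYP-D3(BJ)/def2-SVP, in 355 pairs, stands at B3LYP-D3(BJ)/def2-TZVP in 311, is turned round in none and is too close to call in 44; the count holds this pair too. As for a further pair of this class, the gap at B3LYP-D3(BJ)/def2-TZVP is usually found within 1.4 kcal/mol of the gap at B3LYP-D3(BJ)/def2-SVP; a single barrier is another matter: its median move, 5.1 kcal/mol, is at least twice the gap's, 0.6 kcal/mol; the 1.4 kcal/mol comes from the spread of the gaps' moves and holds nothing of the error of either level. The gap of this pair moves by 1.7 kcal/mol, which lies beyond the 1.4 kcal/mol of eight in ten; the trifluoroacetyl member has the lower barrier at B3LYP-D3(BJ)/def2-SVP and at B3LYP-D3(BJ)/def2-TZVP alike: the order holds.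

How often such an estimate holds was counted on some computed cases of the class; for further cases it may hold less often.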